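`CC[S@H+:8][Si-:9](c1ccncc1)c1ccncc1`

Two bonds concern you today, S8-H8 and Si9-H8, so let us put the step on the board: `CC[S@H+:8][Si-:9](c1ccncc1)c1ccncc1>>CC[S:8][SiH:9](c1ccncc1)c1ccncc1`. S8-H8 breaks and Si9-H8 forms. The step drawn here, read from left to right, is a shift of a hydrogen from sulfur to silicon in the Lewis adduct of a silylene with a single thiol molecule, the second half of the insertion into the S-H bond, computed in the gas phase.

What can you read straight off the drawing? On the left, S8 carries the ethyl group, H8 and Si9, and it bears a formal plus charge. Si9 bears a formal minus charge and holds two rings. Each of those rings has six atoms, one of them nitrogen. On the right, both formal charges are gone, S8 carries the ethyl group and Si9, and Si9 holds the former H8 and the two rings. S8 and Si9 are bonded on both sides, so H8 travels between two directly joined atoms.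

Now the questions. How high is the barrier? From which point do you count it? Does the number move when you change the level, and when you surround the molecule with a medium? And where does the step end?

You need a convention before any number: unless the sentence names something else, read every energy as electronic energy at ωB97M-V/def2-TZVP on geometries from B3LYP-D3(BJ)/def2-SVP in the gas phase and every barrier as measured from the reactant at its lowest located minimum. For this hydrogen shift, the calculation finds a barrier of 17.1 kcal/mol above the reactant at its lowest located minimum, in electronic energy at ωB97M-V/def2-TZVP//B3LYP-D3(BJ)/def2-SVP in the gas phase.

From where else can you count? The minimum at the reactant end of the path is a starting point of its own, and from there the saddle point stands at a barrier of 17.2 kcal/mol above the minimum at the reactant end of the path, in electronic energy at ωB97M-V/def2-TZVP//B3LYP-D3(BJ)/def2-SVP in the gas phase.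

What happens if you keep the structures and change the level? Here they are side by side: keeping the structures of the saddle point and of the minima on both sides as B3LYP-D3(BJ)/def2-SVP gave them, the barrier in electronic energy above the reactant at its lowest located minimum in the gas phase is 15.1 kcal/mol at B3LYP-D3(BJ)/def2-SVP, 16.4 kcal/mol at B3LYP-D3(BJ)/6-31G(d), 14.9 kcal/mol at B3LYP-D3(BJ)/def2-TZVP, 15.4 kcal/mol at ωB97X-D/def2-SVP and 17.1 kcal/mol at ωB97M-V/def2-TZVP. Now measure against the level that made the geometries. In electronic energy in the gas phase, the change from B3LYP-D3(BJ)/def2-SVP to B3LYP-D3(BJ)/6-31G(d)//B3LYP-D3(BJ)/def2-SVP raises the barrier, counted from the reactant at its lowest located minimum, by 1.3 kcal/mol. What about a second comparison? In electronic energy in the gas phase, the change from B3LYP-D3(BJ)/def2-SVP to B3LYP-D3(BJ)/def2-TZVP//B3LYP-D3(BJ)/def2-SVP moves the barrier, counted from the reactant at its lowest located minimum, by 0.2 kcal/mol: the two values count as about the same. And a third? In electronic energy in the gas phase, the change from B3LYP-D3(BJ)/def2-SVP to ωB97X-D/def2-SVP//B3LYP-D3(BJ)/def2-SVP moves the barrier, counted from the reactant at its lowest located minimum, by 0.3 kcal/mol: the two values count as about the same.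

Last, put a continuum around the molecule, with two media and two models for each. Start with the first model and the first medium: the barrier, counted from the reactant at its lowest located minimum, rises by 3.9 kcal/mol on the way from the gas phase into a conductor-like polarizable continuum model of acetonitrile, at B3LYP-D3(BJ)/def2-SVP, in electronic energy. Keep that medium and switch the model: the barrier, counted from the reactant at its lowest located minimum, rises by 3.1 kcal/mol on the way from the gas phase into the SMD (solvation model based on density) continuum model of acetonitrile, at B3LYP-D3(BJ)/def2-SVP, in electronic energy. Now turn to the second medium: the barrier, counted from the reactant at its lowest located minimum, rises by 2.1 kcal/mol on the way from the gas phase into a conductor-like polarizable continuum model of toluene, at B3LYP-D3(BJ)/def2-SVP, in electronic energy. And with its second model, the barrier, counted from the reactant at its lowest located minimum, rises by 1.1 kcal/mol on the way from the gas phase into the SMD (solvation model based on density) continuum model of toluene, at B3LYP-D3(BJ)/def2-SVP, in electronic energy.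

Where does the step lead?

The step has a reaction energy of -45.1 kcal/mol between the minima at the two ends of the path, in electronic energy at B3LYP-D3(BJ)/def2-SVP in the gas phase. The path shows a reaction energy of -47.7 kcal/mol between the minima at the two ends of the path, in electronic energy at ωB97M-V/def2-TZVP//B3LYP-D3(BJ)/def2-SVP in the gas phase.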